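`C[Si](C)(C)C[C:2](=O)[O:6]/[CH:7]=[CH:5]\[CH:8]=[N:3]\C>>C[Si](C)(C)C[C:2](=O)[N:3](C)/[CH:8]=[CH:5]\[CH:7]=[O:6]`

`C/[N:3]=[CH:8]/[CH:5]=[CH:7]\[O:6][C:2](=O)c1ccc(C(F)(F)F)cc1>>C[N:3](/[CH:8]=[CH:5]\[CH:7]=[O:6])[C:2](=O)c1ccc(C(F)(F)F)cc1`

Each of the two reactions drawn here, read from left to right, is a 1,5-shift of an acyl group from oxygen to nitrogen.

Same in both: a five-atom chain running O6, C7, C5, C8, N3, with a methyl group on N3 and an acyl group on O6, attached through its carbonyl carbon C2. Each reactant is an ester at O6, and its chain holds a carbon-carbon double bond between C7 and C5 and an imine double bond between C8 and N3. Both reactions make and break the same bonds as drawn: N3-C2 forms and O6-C2 breaks. Along the chain, C8-C5 rises to a double bond, C7-O6 rises to a double bond, N3-C8 drops to a single bond, and C5-C7 drops to a single bond.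

The one changed group sits directly on C2, the atom that gains one bond and loses one. In the (trimethylsilyl)methyl member, C2 carries a methylene carbon, and that carbon bears the trimethylsilyl group. In the 4-(trifluoromethyl)phenyl member, C2 carries a benzene ring, with the trifluoromethyl group at the ring position opposite the attachment to C2.

Each product is an amide: N3 bears C2, the methyl group and C8. C8 and C5 share a double bond, and C7 is an aldehyde carbon with O6 as its oxygen.

The level B3LYP-D3(BJ)/def2-SVP and the gas phase hold for every barrier here; no structure is optimised anew for the other kind of energy: geometries and harmonic frequencies are those of B3LYP-D3(BJ)/def2-SVP; either member's barrier starts from the reactant at its lowest located minimum; gaps of 1.0 kcal/mol or less are left uncalled; a zero-point-corrected energy holds the electronic energy and the zero-point energy of the harmonic vibrations.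

In electronic energy, the (trimethylsilyl)methyl member has a barrier of 13.7 kcal/mol and the 4-(trifluoromethyl)phenyl member one of 11.8 kcal/mol; between the two lies a gap of 1.9 kcal/mol, the 4-(trifluoromethyl)phenyl member being the lower.

In the zero-point-corrected energy the calculation gives 13.4 kcal/mol for the (trimethylsilyl)methyl member and 11.6 kcal/mol for the 4-(trifluoromethyl)phenyl member; the gap is 1.8 kcal/mol, and the lower barrier is the 4-(trifluoromethyl)phenyl member's.

Between electronic energy and the zero-point-corrected energy the two barriers move by -0.3 kcal/mol (the (trimethylsilyl)methyl member) and -0.2 kcal/mol (the 4-(trifluoromethyl)phenyl member); the gap between the two, counted as the 4-(trifluoromethyl)phenyl member's barrier less the (trimethylsilyl)methyl member's, changes from -1.9 kcal/mol to -1.8 kcal/mol, by 0.1 kcal/mol.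

Taking the counted pairs of the class together, 171 pairs of 150 reactions, barriers move by 0.2 kcal/mol in the median, gaps by 0.1 kcal/mol, each taken without its sign; in eight of ten pairs the gap moves by 0.3 kcal/mol at most; counted over the 104 pairs whose gap is called in electronic energy: the same order in the zero-point-corrected energy in 100, the other order in none, too close to call in 4; this pair is among those counted.

Should a further pair of this class come up, take the gap in electronic energy as the estimate of the gap in the zero-point-corrected energy, usually to within 0.3 kcal/mol; a barrier by itself moves by 0.2 kcal/mol in the median, at least twice as far as a gap (0.1 kcal/mol); what is counted is how the change of the kind of energy carries through a pair, not the error of the harmonic treatment.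

With 0.1 kcal/mol, the move of this pair's gap lies within the 0.3 kcal/mol that eight of ten keep; the pair's order holds: the 4-(trifluoromethyl)phenyl member has the lower barrier in electronic energy and in the zero-point-corrected energy.

How often such an estimate holds was counted on some computed cases of the class; for further cases it may hold less often.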